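`C[C:8](=[CH2:1])[C:6](F)=[CH2:9].C[CH:3]=[O:7]>>C[C:8]1=[C:6](F)[CH2:9][O:7][C@H:3](C)[CH2:1]1`

`C[C:8](=[CH2:1])[C:6](F)=[CH2:9].COC[CH:3]=[O:7]>>COC[C@H:3]1[CH2:1][C:8](C)=[C:6](F)[CH2:9][O:7]1`

Taken from left to right as drawn, each of the two reactions is a hetero-Diels-Alder reaction of a diene with a heterodienophile.

The single change between the two structures is the group on C3: methyl in the methyl member, methoxymethyl in the methoxymethyl member. On the left-hand side of each reaction stand two molecules. One is a diene, identical in both members, with the carbon chain C1, C8, C6, C9, a methyl group on C8 and a fluorine on C6. The other is an aldehyde whose carbonyl carbon C3 is double-bonded to O7 and carries a hydrogen and the changed group. On the right-hand side stands one molecule, a ring of six atoms running C1, C3, O7, C9, C6, C8, with O7 as its sole heteroatom. The right-hand side has two bonds that the left-hand side lacks, C1-C3 and C9-O7. C8-C6 rises to a double bond. C1-C8 drops to a single bond, C6-C9 drops to a single bond, and C3-O7 drops to a single bond. The changed group sits directly on C3, an atom whose bonds change: on the carbonyl carbon on the left-hand side, on the ring carbon between O7 and C1 on the right-hand side. In the methoxymethyl member its methylene carbon is the atom attached to C3, and its ether oxygen and terminal methyl group stand further off, outside the ring.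

The same structures, those optimised at B3LYP-D3(BJ)/def2-SVP, are used at both levels; only the level changes; the reaction energies stay electronic and in the gas phase; either member's reaction energy is a difference between the separate, relaxed molecules of the two sides: right-hand side less left-hand side; reaction energies are ranked with their signs, the more negative being the lower, and not ranked at 1.0 kcal/mol or less apart. At B3LYP-D3(BJ)/def2-SVP, -26.3 kcal/mol is computed as the reaction energy of the methyl member, -29.2 kcal/mol as that of the methoxymethyl member; the two differ by 2.9 kcal/mol, with the methoxymethyl member the lower. For the reaction energy at ωB97M-V/def2-TZVP the calculation returns -26.3 kcal/mol for the methyl member and -28.3 kcal/mol for the methoxymethyl member; the difference comes to 2.0 kcal/mol, and the lower value belongs to the methoxymethyl member. On paper, the methoxymethyl member's reaction forwards and the methyl member's backwards add up to an exchange, whose energy is the methoxymethyl member's reaction energy less the methyl member's. The step from B3LYP-D3(BJ)/def2-SVP to ωB97M-V/def2-TZVP changes the reaction energy of the methyl member by 0.0 kcal/mol and that of the methoxymethyl member by +0.9 kcal/mol; with its sign, the difference is -2.9 kcal/mol before and -2.0 kcal/mol after the change, 0.9 kcal/mol apart. From 1,358 reactions of this class 1,499 pairs were formed and counted: one reaction energy shifts by 1.3 kcal/mol and a pair's difference by 0.5 kcal/mol (median sizes); in eight pairs out of ten the difference changes by 1.3 kcal/mol at most; 1,075 pairs can be ranked at B3LYP-D3(BJ)/def2-SVP, and at ωB97M-V/def2-TZVP the ranking is unchanged in 960, reversed in 2 and lost, as too close, in 113; this pair was itself counted for the class. For a pair of the class that was not counted, take the difference at ωB97M-V/def2-TZVP to be its value at B3LYP-D3(BJ)/def2-SVP: within 1.3 kcal/mol of that value eight times out of ten; in 960 of the 1,075 ranked pairs the lower member stays the same; one reaction energy alone shifts by 1.3 kcal/mol in the median, at least double the 0.5 kcal/mol of a difference; the accuracy of either level is not what these counts test. The rule, applied to this pair, misses by 0.9 kcal/mol, within the 1.3 kcal/mol allowed; the methoxymethyl member stays the lower member, at B3LYP-D3(BJ)/def2-SVP and at ωB97M-V/def2-TZVP.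

How often such an estimate holds was counted on some computed cases of the class; for further cases it may hold less often.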